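Exam question: how high is the barrier of the step `CO[C:6]([CH:8]=[CH2:5])=[CH2:9].[CH2:1]=[S:4]>>CO[C:6]1=[CH:8][CH2:5][CH2:1][S:4][CH2:9]1`, and which number does "the barrier" stand for?

The methoxy group sits on C6, and C6 is bonded to C8 and to the methylene end C9. C8 carries a hydrogen and the other methylene end, C5. Neither methylene end bears the methoxy group itself: C9 is its direct neighbour's partner in the drawing, and C5 lies beyond C8. In the partner `[CH2:1]=[S:4]`, C1 is a methylene carbon doubly bonded to S4, and S4 carries nothing else.

As drawn, from left to right, this step is a hetero-Diels-Alder reaction of a diene with a thiocarbonyl compound.

C5-C1 and C9-S4 are the two new bonds. In the same step, C8-C6 rises to a double bond, C5-C8 drops to a single bond, C6-C9 drops to a single bond and C1-S4 drops to a single bond. The product `COC1=CCCSC1` is a six-membered ring with one sulfur atom in it.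

Three questions remain open. How high is the saddle point between these two ends? What becomes of that height when the same structures are treated by other methods? And what becomes of it when a continuum surrounds the molecules?

A height needs a stated convention before it means anything. Here, unless the sentence names something else, read every energy as electronic energy at ωB97M-V/def2-TZVP on geometries from B3LYP-D3(BJ)/def2-SVP in the gas phase and every barrier as measured from the separated molecules. For this saddle point the calculation finds an 8.8 kcal/mol barrier at ωB97M-V/def2-TZVP//B3LYP-D3(BJ)/def2-SVP in the gas phase, in electronic energy, above the separated molecules.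

Now the structures stay as they are and the method changes. With the saddle point and the minima on both sides kept as optimised at B3LYP-D3(BJ)/def2-SVP, the barrier in electronic energy above the separated molecules in the gas phase comes to 2.4 kcal/mol at B3LYP-D3(BJ)/def2-SVP, 8.7 kcal/mol at B3LYP/6-31G(d), 7.4 kcal/mol at M06-2X/def2-TZVP, 9.4 kcal/mol at ωB97X-D/def2-TZVP and 8.8 kcal/mol at ωB97M-V/def2-TZVP.

The natural reference for these values is the method that produced the geometries. Set against B3LYP-D3(BJ)/def2-SVP, B3LYP/6-31G(d)//B3LYP-D3(BJ)/def2-SVP raises the barrier, counted from the separated molecules, by 6.3 kcal/mol; both barriers are in electronic energy in the gas phase. In the same comparison, set against B3LYP-D3(BJ)/def2-SVP, M06-2X/def2-TZVP//B3LYP-D3(BJ)/def2-SVP raises the barrier, counted from the separated molecules, by 5.0 kcal/mol; both barriers are in electronic energy in the gas phase. Likewise, set against B3LYP-D3(BJ)/def2-SVP, ωB97X-D/def2-TZVP//B3LYP-D3(BJ)/def2-SVP raises the barrier, counted from the separated molecules, by 7.0 kcal/mol; both barriers are in electronic energy in the gas phase.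

The last variation places a continuum around the reacting molecules. At B3LYP-D3(BJ)/def2-SVP, in electronic energy, a conductor-like polarizable continuum model of acetonitrile in place of the gas phase moves the barrier, counted from the separated molecules, by 0.5 kcal/mol: the two values count as about the same. With the other continuum treatment, at B3LYP-D3(BJ)/def2-SVP, in electronic energy, the SMD (solvation model based on density) continuum model of acetonitrile in place of the gas phase lowers the barrier, counted from the separated molecules, by 1.3 kcal/mol. Turning to the second solvent, at B3LYP-D3(BJ)/def2-SVP, in electronic energy, a conductor-like polarizable continuum model of toluene in place of the gas phase moves the barrier, counted from the separated molecules, by 0.3 kcal/mol: the two values count as about the same. Its other continuum treatment completes the series: at B3LYP-D3(BJ)/def2-SVP, in electronic energy, the SMD (solvation model based on density) continuum model of toluene in place of the gas phase lowers the barrier, counted from the separated molecules, by 1.1 kcal/mol.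

Where does the step lead?

The step has a -35.1 kcal/mol reaction energy at B3LYP-D3(BJ)/def2-SVP in the gas phase, in electronic energy, between the minima at the two ends of the path.

It has a -38.0 kcal/mol reaction energy at ωB97M-V/def2-TZVP//B3LYP-D3(BJ)/def2-SVP in the gas phase, in electronic energy, between the minima at the two ends of the path.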